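I start with the drawing: `N(CC(=O)OC(C)(C)C)C(=O)[C@H:8]1CSC(N1)=O.[O:4][N:9]1C(=O)c2ccccc2C1=O>>C1SC(N[C:8]1C(=O)NCC(OC(C)(C)C)=O)=O.[N:9]1([OH:4])C(=O)c2ccccc2C1=O`. I look at C8 in the substrate. It carries H8, the ring nitrogen, a ring methylene and an amide carbonyl. H8 is its only hydrogen. The substrate's ring holds five atoms. The ring methylene is bonded to the sulfur, and a ring carbonyl sits between the sulfur and the ring nitrogen. Outside the ring, the amide nitrogen carries a methylene group, and that group carries a tert-butyl ester.

Now the phthalimide oxyl. O4 is bonded to N9 and to nothing else, and it is drawn with the unpaired electron. N9 sits between two carbonyl groups, in a ring fused to a benzene ring.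

On the product side, O4 carries the former H8. C8 is drawn with the unpaired electron, and it keeps its ring nitrogen, ring methylene and amide carbonyl. I commit to that reading before I take any number.

In kind, the step is a hydrogen atom transfer to the phthalimide N-oxyl radical.

H8-O4 forms. C8-H8 breaks. How long are these two bonds at the saddle point? I need a reference for the breaking bond, and the substrate has C8-H8 measuring 1.09 Å at the path's reactant end. The transition state has 1.29 Å for H8-O4 and 1.28 Å for C8-H8 in the transition state.

Does anything change around O4 besides the arrival of H8? N9-O4 is drawn single on both sides, so the drawing gives me no answer. In the calculation, this bond shows an N9-O4 distance of 1.25 Å at the path's reactant end, N9-O4 measuring 1.32 Å in the transition structure and N9-O4 measuring 1.36 Å at the product end.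

Now I turn to energy: the zero is the complex of both partners, in gas-phase electronic energy. OrbMol v2 (a neural network potential) produced energies and geometries. The potential imitates ωB97M-V/def2-TZVPD. A small network taught on like steps at the potential's target DFT level corrected each electronic energy.

How high is the climb? The step has an activation barrier of 23.4 kcal/mol. Just one starting arrangement and conformer of the partners was followed.

And where does the step finish? It comes out with a reaction energy of -2.8 kcal/mol, from the first minimum to the last, the products lying together as one complex. The electronic energies contain no zero-point energy, and a hydrogen moves in this step. Not drawn is a hydrogen bond at the end, from the former H8 to a carbonyl oxygen (five bonds from C8). Not drawn is a hydrogen bond at all three points, from a hydrogen on nitrogen that stays on its atom to a carbonyl oxygen (two bonds from N9). A hydrogen bond that is not drawn joins another hydrogen on nitrogen that stays on its atom to a carbonyl oxygen (two bonds from N9) at the transition state and at the end.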